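Bonds to keep track of in `CC(C)(c1ccccc1)[C:6]#[CH:9].C[B:7](Cl)[Cl:8]>>CC(C)(c1ccccc1)/[C:6](=[CH:9]/[B:7](C)Cl)[Cl:8]`: C9-B7 and C6-Cl8 form, B7-Cl8 breaks. That makes two new bonds and one lost.

Reading the drawing: C9 is the terminal alkyne carbon and carries the one hydrogen. C6 is the inner alkyne carbon and carries a quaternary carbon with two methyl groups and a phenyl ring. B7 starts with a methyl group and two chlorines, and Cl8 is one of those chlorines. So Cl8 moves from B7 to C6, and B7 ends up on C9. Boron keeps its methyl group and its other chlorine. The carbon-carbon triple bond of the alkyne is drawn double in the product. The phenyl ring and the two methyl groups on the quaternary carbon are drawn alike on both sides.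

The step drawn here, read from left to right, is a haloboration of an alkyne, boron and the halogen adding to one side over four centres.

Open questions for this step. How high does its saddle point stand above the two separated molecules? How far does that number move with the level of theory, on the same structures? How far does it move with the surrounding medium? And where does the step end up?

One saddle point can carry several barrier numbers, all correct, so the convention comes before any value. For these notes, here the level is ωB97M-V/def2-TZVP//B3LYP-D3(BJ)/def2-SVP in the gas phase, energies are told in electronic energy and a barrier is measured from the separated molecules, save where something else is named.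

The climb for this saddle point comes out as a barrier of 11.6 kcal/mol above the separated molecules, in electronic energy at ωB97M-V/def2-TZVP//B3LYP-D3(BJ)/def2-SVP in the gas phase.

Next question: the same saddle point under other levels. Side by side, keeping the structures of the saddle point and of the minima on both sides as B3LYP-D3(BJ)/def2-SVP gave them, the barrier in electronic energy above the separated molecules in the gas phase is 6.9 kcal/mol at B3LYP-D3(BJ)/def2-SVP, 15.4 kcal/mol at B3LYP/6-31G(d), 12.5 kcal/mol at M06-2X/6-311+G(d,p) and 11.6 kcal/mol at ωB97M-V/def2-TZVP.

Now each shift against the level that produced the geometries. For the first of them, going from B3LYP-D3(BJ)/def2-SVP to B3LYP/6-31G(d)//B3LYP-D3(BJ)/def2-SVP, in electronic energy in the gas phase, raises the barrier, counted from the separated molecules, by 8.5 kcal/mol. Likewise, going from B3LYP-D3(BJ)/def2-SVP to M06-2X/6-311+G(d,p)//B3LYP-D3(BJ)/def2-SVP, in electronic energy in the gas phase, raises the barrier, counted from the separated molecules, by 5.6 kcal/mol.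

The medium is the last thing to vary on this saddle point. The barrier, counted from the separated molecules, falls by 3.6 kcal/mol on the way from the gas phase into a conductor-like polarizable continuum model of acetonitrile, at B3LYP-D3(BJ)/def2-SVP, in electronic energy, and the barrier, counted from the separated molecules, falls by 3.4 kcal/mol on the way from the gas phase into the SMD (solvation model based on density) continuum model of acetonitrile, at B3LYP-D3(BJ)/def2-SVP, in electronic energy. Then the barrier, counted from the separated molecules, falls by 1.8 kcal/mol on the way from the gas phase into a conductor-like polarizable continuum model of toluene, at B3LYP-D3(BJ)/def2-SVP, in electronic energy, and the barrier, counted from the separated molecules, falls by 1.4 kcal/mol on the way from the gas phase into the SMD (solvation model based on density) continuum model of toluene, at B3LYP-D3(BJ)/def2-SVP, in electronic energy.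

Final note to self: where the step leads.

The step has a reaction energy that comes to -12.4 kcal/mol between the minima at the two ends of the path, in electronic energy at ωB97M-V/def2-TZVP//B3LYP-D3(BJ)/def2-SVP in the gas phase.

The path shows a reaction energy that comes to -14.2 kcal/mol between the minima at the two ends of the path, in electronic energy at B3LYP-D3(BJ)/def2-SVP in the gas phase.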